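A forecaster working blind would have the structures, the bonds that change, the level and the medium before it, and would have no number of the calculation. The step in question is `F/[C:4](=[CH:8]\COC[CH:3]=[CH2:7])[CH:2]=[CH2:6]>>F[C:4]1=[CH:2][CH2:6][CH2:7][C@@H:3]2COC[C@@H:8]21`. The step drawn here, read from left to right, is an intramolecular Diels-Alder reaction.

The drawing can be read atom by atom. The reactant carries a chain of four carbons, C6, C2, C4 and C8, with a double bond at each end of the chain and a fluorine on C4. A vinyl end, C3 and C7, is linked to C8 through a tether of two methylene groups and an ether oxygen, three atoms in all. Two new bonds form, C8-C3 and C6-C7. C4-C2 rises to a double bond, while C8-C4, C2-C6 and C3-C7 each drop to a single bond. The fluorine stays on C4, and the tether stays intact. The drawn product has a six-membered carbon ring fused to a five-membered ring that holds the oxygen. The carbon ring keeps one double bond.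

The forecaster reasoned that the short tether would hold C8 and C3 close in the reactive arrangement. C6 and C7, the distant ends, would have to swing towards one another. The forecaster expected C8-C3 to be the tighter contact at the transition state and C6-C7 to stay noticeably longer. The forecaster pictured that transition state as central, midway along the path. For the energy, the forecaster assumed a small electronic driving force from a vinyl end with no activating group. The fluorine was thought to have only a slight effect on the barrier, perhaps a small increase. The forecaster argued that the tether would give an entropic advantage. The forecaster inferred its figure for the free-energy barrier from these points.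

The saddle point of the calculation has a single imaginary frequency of 488i cm-1. The path has a single stage. The two rings meet there in a cis fusion. How close have the reacting carbons come? The pair joined through the tether shows a C8-C3 distance of 2.31 Å at the transition state. The forecast of 2.15 Å for C8-C3 was 0.16 Å too short. The pair at the open end of the molecule shows a C6-C7 distance of 2.20 Å. The forecast of 2.35 Å for C6-C7 was 0.15 Å too long, which counts as a hit. Set side by side, C6-C7 at the transition state, 2.20 Å, is shorter than C8-C3, 2.31 Å. The forecast that C8-C3 would be the tighter contact does not hold. For scale, the finished bonds have a C8-C3 distance of 1.55 Å at the product end of the path and a C6-C7 distance of 1.53 Å. The motion across the saddle point involves both contacts: C8-C3 makes up 39% of the stretching of the two forming bonds in the imaginary mode, while C6-C7 makes up 61% of the stretching of the two forming bonds in the imaginary mode.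

How far have the bonds changed at this point? A second gauge comes from the electrons, and bond orders are Wiberg bond orders in the IAO basis and charges are IAO charges, at B3LYP-D3(BJ)/def2-SVP. The two new bonds appear as C8-C3 with a bond order of 0.30 at the transition state and C6-C7 with a bond order of 0.39. Inside the chain the calculation has C4-C2 with a bond order of 1.34, C8-C4 with a bond order of 1.46 and C2-C6 with a bond order of 1.50. The vinyl end has C3-C7 with a bond order of 1.53. On the scale of each bond's whole change, C8-C3 stands at 31% of its change in bond order, and C6-C7 stands at 38% of its change in bond order. On average the two forming bonds stand at 35% of their change in bond order, and the optimised structure has a synchronicity of 0.89 at the transition state. The blind forecast that the transition state would be central does not hold: this is an early transition state.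

What remains is the energy of the step and its barrier. For these energies, unless something else is named, barriers are counted from the reactant at its lowest located minimum and given in free energy (harmonic, 1 atm), in the gas phase, at B3LYP-D3(BJ)/def2-TZVP//B3LYP-D3(BJ)/def2-SVP. The calculation gives the drawn step a reaction energy that comes to -25.5 kcal/mol in free energy (harmonic, 1 atm) between the reactant and the product, each at its lowest located minimum at B3LYP-D3(BJ)/def2-TZVP//B3LYP-D3(BJ)/def2-SVP in the gas phase. Two continuum media come next. The barrier, counted from the reactant at its lowest located minimum, moves by 0.2 kcal/mol on the way from the gas phase into a conductor-like polarizable continuum model of toluene, at B3LYP-D3(BJ)/def2-SVP, in electronic energy: the two values count as about the same. The barrier, counted from the reactant at its lowest located minimum, moves by 0.4 kcal/mol on the way from the gas phase into a conductor-like polarizable continuum model of acetonitrile, at B3LYP-D3(BJ)/def2-SVP, in electronic energy: the two values count as about the same. Five combinations of functional and basis set follow. In the calculation, on the geometries optimised at B3LYP-D3(BJ)/def2-SVP, the saddle point's and those of the minima on both sides, the barrier in free energy (harmonic, 1 atm) above the reactant at its lowest located minimum in the gas phase comes to 25.6 kcal/mol at B3LYP-D3(BJ)/def2-SVP, 23.0 kcal/mol at PBE0-D3(BJ)/def2-SVP, 24.3 kcal/mol at PBE0-D3(BJ)/def2-TZVP, 30.9 kcal/mol at ωB97X-D/def2-TZVP and 27.5 kcal/mol at B3LYP-D3(BJ)/def2-TZVP. The blind forecast of 26.0 kcal/mol for the barrier in free energy (harmonic, 1 atm) above the reactant at its lowest located minimum at B3LYP-D3(BJ)/def2-TZVP//B3LYP-D3(BJ)/def2-SVP in the gas phase was 1.5 kcal/mol too low, which counts as a hit. For steps of this kind the more reliable ωB97M-V/def2-TZVP puts the reaction energy about 10 kcal/mol lower than B3LYP-D3(BJ)/def2-TZVP does, which would make it about -36 kcal/mol in free energy for this step.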